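In `[O:2]=[C:3]=[CH:9][C:4](=[O:5])c1ccccc1` a phenyl ring sits on C4, the carbon of a ketone group whose oxygen is O5; next to C4 stands C9, which carries one hydrogen and is doubly bonded to C3, and C3 carries O2 as the ketene oxygen. In `[O:8]=[C:6]1CCC1` the ketone carbon C6, with its oxygen O8, belongs to a four-membered ring of carbon atoms, and the other three ring members are methylene groups. The reaction as drawn is `c1ccc([C:4]([CH:9]=[C:3]=[O:2])=[O:5])cc1.C1C[C:6](=[O:8])C1>>c1ccc([C:4]2=[CH:9][C:3](=[O:2])[O:8][C:6]3(CCC3)[O:5]2)cc1`. As drawn, from left to right, this step is a [4+2] cycloaddition of an alpha-oxoketene with a carbonyl compound to a 1,3-dioxin-4-one. The chain of O5, C4, C9 and C3 supplies four atoms of the new ring, and C6 and O8 supply the other two. Two bonds form: O5-C6 joins the oxygen of the ketone group on the phenyl side to the carbon of the small ring, and C3-O8 joins the ketene carbon to the oxygen of the partner. As drawn, no bond breaks. Four drawn bonds change their order: C4-C9 rises to a double bond, whereas O5-C4, C9-C3 and C6-O8 each drop to a single bond. New in `[O:2]=[C:3]1[CH:9]=[C:4](c2ccccc2)[O:5][C:6]2(CCC2)[O:8]1` is a six-membered ring holding two oxygen atoms, O5 and O8, with C6 as a spiro centre shared with the four-membered ring. C6 now bears both of these oxygens, C3 bears O2 and O8 as the carbonyl carbon of an ester group, and C4 bears the phenyl ring and O5.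

Geometries from B3LYP-D3(BJ)/def2-SVP; on them electronic energies in the gas phase, barriers from the complex of the two partners. The two molecules first bind to a complex that lies 7.2 kcal/mol below them at M06-2X/def2-TZVP; from the separated molecules the saddle point stands at 3.8 kcal/mol: the barriers here count from the complex, where the climb starts. Between M06-2X/def2-TZVP and ωB97M-V/def2-TZVP this step's barrier moves by -1.0 kcal/mol: from 11.0 kcal/mol to 10.0 kcal/mol. The class's own record, 248 steps computed alike: a median move of -1.1 kcal/mol, eight of ten from -1.5 kcal/mol to -0.7 kcal/mol: this step lies inside that span. What to allow for on a next step of this class computed alike: 0.4 kcal/mol around the barrier at M06-2X/def2-TZVP with the class's median added, as in eight of ten or more of these steps. For this step the sum is 9.9 kcal/mol and the barrier at ωB97M-V/def2-TZVP 10.0 kcal/mol: 0.1 kcal/mol apart, within the allowance; without the median added the miss is 1.0 kcal/mol; this step is itself among the 248 steps counted.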